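Notes on this step, starting from the drawing. The reaction as drawn: `FC(F)[CH2:4][OH:9].CC(=O)OC[CH:1]=[O:3]>>FC(F)[CH:4]=[O:9].CC(=O)OC[CH2:1][OH:3]`. C4 carries O9, H4 and a difluoromethyl group, and O9 carries H9. C1 is an aldehyde carbon double-bonded to O3, and next to it sits a methylene bearing the oxygen of the acetate ester. As drawn, from left to right, this step is an uncatalysed transfer of two hydrogens from an alcohol to a carbonyl group. H4-C1 and H9-O3 form; H4-C4 and O9-H9 break. C4-O9 rises to a double bond and C1-O3 drops to a single bond.

The forecaster reasoned that with no metal or acid to polarise the carbonyl the transfer should be costly. It argued that the two fluorines should destabilise the aldehyde formed at C4. The forecaster thought that the ester should leave the other aldehyde a rather ordinary one, and that the step should be endothermic overall. An endothermic step would place the transition state late and would raise the barrier. The forecaster expected H9 to go ahead of H4, since H9 would move between two oxygens; H9-O3 should change before H4-C1. It reasoned that the two transfers would stay coupled, so the path should run in one stage.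

Energies from here on: the setting, unless another is named: electronic energy, B3LYP-D3(BJ)/def2-SVP, the gas phase, with a barrier measured from the complex of the two partners. For the bonds, by bond order is meant the Wiberg bond order in the IAO basis, by charge the IAO charge.

Look at H4 on its way from C4 to C1 and H9 on its way from O9 to O3. The point at 27% of the stretch of the path in which the bonds change has an electronic energy at B3LYP-D3(BJ)/def2-SVP in the gas phase of 17.6 kcal/mol above the complex of the two partners, with 1.65 Å for H4-C1 (bond order 0.12), 1.50 Å for H9-O3 (0.16), 1.12 Å for H4-C4 (0.80), 0.99 Å for O9-H9 (0.71).

Where does the transition state lie? The transition state lies at 47% of the stretch of the path in which the bonds change. The blind forecast that the transition state would be late does not hold: early or late is judged here by the bond orders: on average the four forming and breaking bonds have come 50% of their way at the transition state (early under 40%, late over 60%), which makes it central; the place on the way, in per cent of the stretch, is a second measure.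

How high is that saddle? The calculation has a barrier of 36.3 kcal/mol at ωB97M-V/def2-TZVP//B3LYP-D3(BJ)/def2-SVP in the gas phase, in electronic energy, above the complex of the two partners, beside a barrier of 29.8 kcal/mol at B3LYP-D3(BJ)/def2-SVP in the gas phase, in electronic energy, above the complex of the two partners. The blind forecast of 40.0 kcal/mol for the barrier in electronic energy above the complex of the two partners at B3LYP-D3(BJ)/def2-SVP in the gas phase was 10.2 kcal/mol too high.

Do the bonds change together or one after the other? The blind forecast that H9-O3 would change before H4-C1 along the path does not hold: along the path H9-O3 and H4-C1 change together. As for the shape of the path, the forecast that the path would run in one stage holds: along the path the bonds change in one stage.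

Past the saddle, watch the same four bonds: H4-C1, H9-O3, H4-C4 and O9-H9. The point at 74% of the stretch of the path in which the bonds change has an electronic energy at B3LYP-D3(BJ)/def2-SVP in the gas phase of 17.1 kcal/mol above the complex of the two partners, with 1.11 Å for H4-C1 (bond order 0.83), 0.98 Å for H9-O3 (0.74), 1.72 Å for H4-C4 (0.10), 1.56 Å for O9-H9 (0.13). At 74% of that stretch the path is not yet at its end: the energy there lies 14.1 kcal/mol above the minimum at the product end of the path. The calculation gives a 3.0 kcal/mol reaction energy at B3LYP-D3(BJ)/def2-SVP in the gas phase, in electronic energy, between the minima at the two ends of the path.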